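A: Start with the drawn reactant, `[CH2:1]=[N:8]C[NH:4][C:9](N)=[O:3]`. A urea sits at one end: C9 carries O3 as a carbonyl oxygen, a free amino group, and N4 with its hydrogen H4. N4 is joined through one methylene group to N8, and N8 is doubly bonded to the terminal methylene carbon C1.

B: And the product?

A: The product `N[C:9]1=[N:4]C[NH:8][CH2:1][O:3]1` is a ring of six atoms as drawn. C1-O3 forms, N8-H4 forms, N4-H4 breaks. In the drawing C9-O3 drops to a single bond, N4-C9 rises to a double bond, and C1-N8 drops to a single bond. The labelled reaction is `N[C:9](=[O:3])[NH:4]C[N:8]=[CH2:1]>>N[C:9]1=[N:4]C[NH:8][CH2:1][O:3]1`.

B: What would someone say who had only these drawings?

A: The forecaster reasoned that attack of the urea oxygen on the imine carbon should be the driving event. It reasoned that N8 would turn basic as the carbon-oxygen bond grows, and that N4 would then give up its hydrogen readily. So ring closure was expected to come first, with the hydrogen expected to move afterwards.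

B: And the shape of the path?

A: The forecaster argued that a hydrogen passing between two nitrogens one methylene apart could not be well aligned with the ring-closing motion. It therefore expected two stages through a single transition state, and it expected the tight transfer to make the barrier costly. The forecaster judged the product reasonably stable, so the transition state should sit in the middle of the path.

B: Then let us walk the path. Conventions, please.

A: Two of them. For the energies, energies are given in electronic energy at B3LYP-D3(BJ)/def2-SVP in the gas phase, unless something else is named, and a barrier is counted from the minimum at the reactant end of the path. For the bonds, bond orders are Wiberg bond orders in the IAO basis.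

B: Where do H4 and the two nitrogens stand at the top of the path, and where is O3 relative to C1?

A: In the calculation, at 12% of the stretch of the path in which the bonds change the electronic energy at B3LYP-D3(BJ)/def2-SVP in the gas phase is 47.5 kcal/mol above the minimum at the reactant end of the path, with N8-H4 at 1.22 Å (bond order 0.55), C1-O3 at 3.06 Å (0.03), N4-H4 at 1.48 Å (0.32).

B: Is that point the saddle?

A: Yes, the transition state lies at 12% of the stretch of the path in which the bonds change. For the two bonds to hydrogen, along the path N4-H4 and N8-H4 change together.

B: How high is the climb?

A: The path's own value is a barrier of 47.5 kcal/mol in electronic energy above the minimum at the reactant end of the path at B3LYP-D3(BJ)/def2-SVP in the gas phase. Single points on the same geometries give a barrier of 50.0 kcal/mol in electronic energy above the minimum at the reactant end of the path at ωB97M-V/def2-TZVP//B3LYP-D3(BJ)/def2-SVP in the gas phase.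

B: Against the blind estimate?

A: The blind forecast of 32.0 kcal/mol for the barrier in electronic energy above the minimum at the reactant end of the path at B3LYP-D3(BJ)/def2-SVP in the gas phase was 15.5 kcal/mol too low.

B: Now go on toward the product end. What I want to see there is the distance between C1 and O3, with H4 already accounted on one nitrogen or the other.

A: Further on, at 75% of the stretch of the path in which the bonds change the electronic energy at B3LYP-D3(BJ)/def2-SVP in the gas phase is 27.1 kcal/mol above the minimum at the reactant end of the path, with N8-H4 at 1.02 Å (bond order 0.88), C1-O3 at 2.15 Å (0.32), N4-H4 at 2.50 Å (0.01).

B: And where does the ring bond reach its midpoint?

A: By the computed bond orders, C1-O3 is half changed at 83% of the stretch of the path in which the bonds change.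

B: Now the sequence.

A: The blind forecast that C1-O3 would change before N4-H4 along the path does not hold: along the path N4-H4 changes before C1-O3.

B: Is there a minimum on the way?

A: On the form of the path, the forecast that the path would run in two stages holds: the path runs in two stages through a single transition state, with no minimum between them.

B: That leaves the position of the saddle.

A: As to that, the forecast that the transition state would be central holds: judged by how far the bond changes have come, the transition state is central.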